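The reactant, `FC(F)(F)O[C@H:2]1[CH:7]=[CH:5][O:4]1`, is a ring of four atoms with a trifluoromethoxy group on its one saturated carbon. That carbon is C2, bonded to the ring oxygen O4 and to C7. C7 and C5 share the double bond of the ring, and C5 is bonded to O4.

Which bonds have to change? The step as drawn is `FC(F)(F)O[C@H:2]1[CH:7]=[CH:5][O:4]1>>FC(F)(F)O/[CH:2]=[CH:7]/[CH:5]=[O:4]`. The step drawn here, read from left to right, is a four-electron ring opening of a 2H-oxete. O4-C2 breaks. O4-C5 rises to a double bond, C7-C2 rises to a double bond, and C5-C7 drops to a single bond.

How far has the breaking bond stretched at the saddle point? The computed path has O4-C2 measuring 1.47 Å at the reactant end of the path and O4-C2 measuring 1.96 Å at the transition state.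

How far has each bond come there? The bond orders are of Wiberg's kind, in the IAO basis and the charges are IAO charges, at B3LYP-D3(BJ)/def2-SVP. The breaking bond has a bond order of 0.48 for O4-C2 at the transition state, and O4-C2 has made 50% of its change in bond order. Around the rest of the ring stand a bond order of 1.38 for O4-C5, a bond order of 1.21 for C7-C2 and a bond order of 1.50 for C5-C7.

Where does this point lie between reactant and product? This is a central transition state. Is there any stop on the way to it? The path has a single stage.

Does the departing oxygen take up charge on the way? O4 passes from a charge of -0.38 e on O4 at the reactant end of the path to a charge of -0.43 e on O4 at the transition state. Its former partner C2 passes from a charge of 0.28 e on C2 at the reactant end of the path to a charge of 0.24 e on C2 at the transition state.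

How high is the climb? Barriers are counted from the reactant at its lowest located minimum; unless something else is named they are given in electronic energy, in the gas phase, at B3LYP-D3(BJ)/def2-TZVP//B3LYP-D3(BJ)/def2-SVP. The calculation gives a barrier of 14.7 kcal/mol in electronic energy above the reactant at its lowest located minimum at B3LYP-D3(BJ)/def2-TZVP//B3LYP-D3(BJ)/def2-SVP in the gas phase.

Does a continuum around the molecule change that height? Going from the gas phase to the SMD (solvation model based on density) continuum model of acetonitrile at B3LYP-D3(BJ)/def2-SVP, in electronic energy, moves the barrier, counted from the reactant at its lowest located minimum, by 0.5 kcal/mol, which counts as about the same.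

Where does the step end? In the calculation it ends with a -29.1 kcal/mol reaction energy in electronic energy between the separate, relaxed molecules of the two sides at B3LYP-D3(BJ)/def2-TZVP//B3LYP-D3(BJ)/def2-SVP in the gas phase.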